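The question is how high the barrier of the step `Cc1oc(-c2ccccc2)nc1CCOc1cc2CC[C@@H]([CH:8]OC)c2cc1.[CH:5](C#N)=[CH2:2]>>C(COc1cc2c(cc1)[C@@H](CC2)[C@@H:8]([CH2:2][CH:5]C#N)OC)c1nc(oc1C)-c1ccccc1` lies, and how long the new bond is at the transition state.

C8 bears a methoxy group, one hydrogen and a carbon of a five-membered ring fused to a benzene ring. In the acrylonitrile, C2 is the methylene end of the double bond and C5 carries the cyano group. The bond C8-C2 forms, C2-C5 becomes single, and the product has its unpaired electron on C5. In kind, the step is an attack of a carbon radical on an alkene that bears an acceptor group.

The forecaster reasoned that the oxygen lone pair of the methoxy group would make the radical at C8 strongly nucleophilic. The forecaster expected a favourable polar match with the alkene, which the cyano group should make electron-poor. The forecaster concluded that the step should be clearly exothermic, with an early transition state and a long forming bond. The forecaster judged that the ring substituent on C8 and the pyramidalising of the radical would add a small cost. The forecaster expected the two partners to attract each other through stacking or dipolar contacts. It reasoned that part of this attraction would be lost at the geometry of attack, and that this loss should add to the barrier.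

For C2-C5, the calculation finds C2-C5 of length 1.33 Å at the reactant end. The key geometry shows C8-C2 at 2.36 Å in the transition structure beside C2-C5 at 1.35 Å in the transition state. The guess of 2.32 Å for C8-C2 lay 0.04 Å too short. Both bonds are single in `c1cccc(-c2nc(CCOc3ccc4c(c3)CC[C@H]4[C@@H:8]([CH2:2][CH:5]C#N)OC)c(C)o2)c1`, with C8-C2 measuring 1.53 Å at the product end and a C2-C5 distance of 1.49 Å at the path's end.

For the energies, gas-phase electronic energy is meant, counted from the complex of the two partners. The origin of both geometries and energies is a neural network potential, OrbMol v2. The step has a barrier that comes to 1.4 kcal/mol. The blind forecast of 7.0 kcal/mol for the barrier turned out 5.6 kcal/mol too high. The balance of the step is a reaction energy of -27.9 kcal/mol from the first minimum to the last. One conformer and arrangement of the partners was followed, and a lower one may exist. The potential imitates ωB97M-V/def2-TZVPD.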